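A: Take the step `CC(=O)[N-:6]/[N+:5](C)=[N:1]/C.C[Se][CH:8]=[CH2:9]>>C[Se][C@@H:8]1[N:6](C(C)=O)[N:5](C)[N:1](C)[CH2:9]1`: which bonds have to be made and broken, and what does the calculation say about its two sides?

B: The bonds to be made are N1-C9 and N6-C8, two new bonds, and no bond on the drawing breaks outright. N1-N5 drops to a single bond, and C9-C8 drops to a single bond. As drawn, from left to right, this step is a 1,3-dipolar cycloaddition of an azimine to an alkene. The azimine `C/[N:1]=[N+:5](\C)[N-:6]C(C)=O` is a chain of three nitrogens. N6 at one end carries the formal negative charge and an acetyl group. N5 in the middle carries the formal positive charge and a methyl group. N1 at the other end carries a methyl group and is doubly bonded to N5. The alkene `[CH2:9]=[CH:8][Se]C` is methyl vinyl selenide. C8, the partner of N6, holds one hydrogen and the methylseleno group, and C9, the partner of N1, is a methylene end. The product `C[Se][C@H:8]1[CH2:9][N:1](C)[N:5](C)[N:6]1C(C)=O` is a saturated five-membered ring of three nitrogens in a row and two carbons, and it carries no formal charges. In this ring C8 is a stereocentre, bearing hydrogen, selenium, N6 and C9.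

All energies are electronic energies in the gas phase; the two levels differ in how the energy is computed, not in the structures: the geometries are those of B3LYP-D3(BJ)/def2-SVP; reaction energies are differences between the separate, relaxed molecules of the two sides. For this step the calculation gives a reaction energy of -44.7 kcal/mol at B3LYP-D3(BJ)/def2-SVP and of -35.0 kcal/mol at B3LYP-D3(BJ)/def2-TZVP: a shift of +9.7 kcal/mol. Over 232 counted steps of this class, shifts run from +8.5 kcal/mol to +11.5 kcal/mol in eight cases of ten, with a median of +10.0 kcal/mol; this step, one of those counted, lies inside that span. On a further step of the class, add 10.0 kcal/mol to the value at B3LYP-D3(BJ)/def2-SVP, and the result estimates that step's reaction energy at B3LYP-D3(BJ)/def2-TZVP, give or take 1.5 kcal/mol, that span's farthest reach from its median; that margin is on the change of level alone. Worked on this step, -44.7 kcal/mol plus 10.0 kcal/mol makes -34.7 kcal/mol, against -35.0 kcal/mol at B3LYP-D3(BJ)/def2-TZVP; the two values lie 0.3 kcal/mol apart, inside the margin.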